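`C[C:3]#[N+:8][S-:5].COC[C:1](c1ncco1)=[O:7]`

If I put a methyl group in place of the hydrogen on C3, what happens to the barrier of this ring closure?

Start with what stays the same. Both reactions use the same carbonyl partner, `COC[C:1](=[O:7])c1ncco1`, in which C1 carries a double bond to O7. Both use the same reacting chain in the other partner: C3 joined to N8 by a triple bond as drawn, with N8 bonded to S5, which carries the negative formal charge. In both reactions two bonds form, C3-O7 and S5-C1. In the same step O7-C1 drops to a single bond, and C3-N8 is drawn as a double bond in the product. The product contains a new five-membered ring.

Here are the two reactions. The methyl member is `C[C:3]#[N+:8][S-:5].COC[C:1](c1ncco1)=[O:7]>>COC[C@:1]1(c2ncco2)[S:5][N:8]=[C:3](C)[O:7]1`, and the hydrogen member is `[CH:3]#[N+:8][S-:5].COC[C:1](c1ncco1)=[O:7]>>COC[C@:1]1(c2ncco2)[S:5][N:8]=[CH:3][O:7]1`. They differ in one group, the one on C3, and C3 is itself an atom that gains a bond. The varied group therefore sits directly on a reacting atom.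

That leaves three questions. What happens to the barrier? What charge sits on C3 at each transition state? And what charge sits on S5, at the other end of the chain?

Take the energies first, and note that energies are given in electronic energy at ωB97M-V/def2-TZVP//B3LYP-D3(BJ)/def2-SVP in the gas phase, unless something else is named, and a barrier is counted from the separated molecules. In the calculation, going from the hydrogen member to the methyl member lowers the barrier in electronic energy above the separated molecules at ωB97M-V/def2-TZVP//B3LYP-D3(BJ)/def2-SVP in the gas phase by 4.9 kcal/mol, from 6.5 kcal/mol to 1.6 kcal/mol. Beside that stands the method of the optimised structures, where the barrier in electronic energy above the separated molecules at B3LYP-D3(BJ)/def2-SVP in the gas phase for the hydrogen member, 2.9 kcal/mol, is higher than that for the methyl member, -1.7 kcal/mol.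

Now turn to each transition state, with one convention for what comes next: the charges are IAO charges and the bond orders are of Wiberg's kind, in the IAO basis, at B3LYP-D3(BJ)/def2-SVP. As for its position on the path, the transition state is early in both members.

The group stands on C3. Start with that atom, the carbon of the new bond C3-O7. The optimised structures show that the charge on C3 at the transition state of the methyl member, 0.28 e, is more positive than that at the transition state of the hydrogen member, 0.08 e. Then move to S5, the sulfur of the new bond S5-C1, where the charge on S5 at the transition state of the methyl member, -0.03 e, is more negative than that at the transition state of the hydrogen member, 0.04 e.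

Several other measures at the transition state remain to be compared, and the two members are about the same in the mean share of their change in bond order that the two forming bonds have made, the charge on O7, the charge on C1 and the synchronicity, all at the transition state. The step ends in the ring, and the reaction energy in electronic energy between the separate, relaxed molecules of the two sides at ωB97M-V/def2-TZVP//B3LYP-D3(BJ)/def2-SVP in the gas phase for the hydrogen member, -40.3 kcal/mol, is lower than that for the methyl member, -39.1 kcal/mol.

Does the charge on S5 at the transition state go along with the barrier in this pair?

In this pair the lower barrier in electronic energy above the separated molecules at ωB97M-V/def2-TZVP//B3LYP-D3(BJ)/def2-SVP in the gas phase goes with the more negative charge on S5 at the transition state.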